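What sits at the reacting atoms, read off `CN(C)c1ccc(C[S:4][O:8][CH2:2][C:1]#[CH:5])cc1>>CN(C)c1ccc(C[S@:4]([CH:5]=[C:1]=[CH2:2])=[O:8])cc1`: S4 is a divalent sulfur with two neighbours, O8 and the benzylic methylene of a benzyl group whose ring carries a dimethylamino group para to that methylene. O8 links S4 to C2, a methylene carbon with two hydrogens. C2 is attached to C1, the inner carbon of a terminal alkyne, and C5 at the outer end of that triple bond bears a single hydrogen. As drawn, from left to right, this step is a [2,3]-sigmatropic rearrangement of a propargylic sulfenate to an allenyl sulfoxide.

The reacting atoms make up an open chain in the reactant, running S4, O8, C2, C1, C5, with S4 and C5 at its two ends. C5-S4 forms, joining those ends, and C2-O8 breaks in the same step. At the saddle point the reacting atoms form a ring of five atoms. As drawn, C1-C2 rises to a double bond and O8-S4 rises to a double bond, while C5-C1, a triple bond in the reactant, is a double bond in the product. New in the product: S4 bears C5 and a doubly bonded O8 beside the benzylic methylene, and it is drawn as a stereocentre of one configuration. C5, C1 and C2 now make up a terminal allene, with C2 as a methylene end and C5 holding its one hydrogen.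

The geometries come from B3LYP-D3(BJ)/def2-SVP; the barriers, electronic energies in the gas phase, count from the reactant at its lowest located minimum. This step's barrier is 20.9 kcal/mol at B3LYP-D3(BJ)/def2-SVP and 16.4 kcal/mol at B3LYP-D3(BJ)/def2-TZVP: it moves by -4.5 kcal/mol. In its class, 72 steps computed alike, the same change comes to -5.2 kcal/mol in the median and to between -5.9 kcal/mol and -4.3 kcal/mol in eight of ten: this step lies inside that span. What carries over to a next step computed alike is the barrier at B3LYP-D3(BJ)/def2-SVP plus the class's median, with an allowance of 0.9 kcal/mol, as an estimate of the barrier at B3LYP-D3(BJ)/def2-TZVP: eight of ten or more of the counted steps lay inside. With nothing added this step's barrier at B3LYP-D3(BJ)/def2-SVP lies 4.5 kcal/mol from the one at B3LYP-D3(BJ)/def2-TZVP; the class's median brings it to 15.7 kcal/mol, which is 0.7 kcal/mol off: within the allowance. The 72 steps counted include this step.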